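The drawing comes first: `CCO/[C:6](=[CH:5]/[N-:4][N+:7]#[C:8]C)[CH3:2]>>CCO[C:6](/[CH:5]=[N:4]\[N:7]=[CH:8]\C)=[CH2:2]`. On the left, C6 carries an ethoxy group and a methyl group, and that methyl carbon is C2, which holds H2. C6 is double-bonded to C5, a carbon with one hydrogen on it, and C5 is joined to N4, which bears the negative charge. N4 is bonded to N7, which bears the positive charge, and N7 is triple-bonded to C8. C8 carries the other methyl group and has no hydrogen of its own on the left. On the right it has one, and C2 has become a methylene end.

Reading across the arrow, H2-C2 breaks and H2-C8 forms. In the same step C2-C6 rises to a double bond, C5-N4 rises to a double bond, C6-C5 drops to a single bond, and N7-C8 drops to a double bond. As drawn, from left to right, this step is a [1,6] shift of hydrogen from a methyl group, cis to the dipole on the far carbon of the vinyl group, to the nitrile carbon of an N-vinyl nitrile imine, giving an azine. This shift is one of two rival steps of this nitrile imine, and this calculation does not show it to beat the other, ring closure to a 4H-pyrazole.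

The saddle point and the minima on both sides were optimised at B3LYP-D3(BJ)/def2-SVP, and the other two levels are single points on those structures. That leaves plain questions for anyone planning around this step. How high is the barrier for carrying H2 across to C8? What does each of the other levels give for it? And how far apart do the two ends of the path lie at each level?

Energies are given in electronic energy at B3LYP-D3(BJ)/def2-SVP in the gas phase and a barrier is counted from the minimum at the reactant end of the path, unless something else is named. For the hydrogen shift, the calculation gives a 19.6 kcal/mol barrier in electronic energy above the minimum at the reactant end of the path at B3LYP-D3(BJ)/def2-SVP in the gas phase. The first single-point level brings a 21.2 kcal/mol barrier in electronic energy above the minimum at the reactant end of the path at M06-2X/6-31G(d)//B3LYP-D3(BJ)/def2-SVP in the gas phase. The second single-point level brings a 20.3 kcal/mol barrier in electronic energy above the minimum at the reactant end of the path at ωB97X-D/6-311+G(d,p)//B3LYP-D3(BJ)/def2-SVP in the gas phase.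

Now the two ends of the path, the nitrile imine on the left and the azine on the right. For the whole step the calculation finds a -20.9 kcal/mol reaction energy in electronic energy between the minima at the two ends of the path at B3LYP-D3(BJ)/def2-SVP in the gas phase. The first single-point level brings a -26.1 kcal/mol reaction energy in electronic energy between the minima at the two ends of the path at M06-2X/6-31G(d)//B3LYP-D3(BJ)/def2-SVP in the gas phase. The second brings a -26.7 kcal/mol reaction energy in electronic energy between the minima at the two ends of the path at ωB97X-D/6-311+G(d,p)//B3LYP-D3(BJ)/def2-SVP in the gas phase.

Back to the barrier, with each single-point value set against the one from the level of the geometry. From B3LYP-D3(BJ)/def2-SVP to M06-2X/6-31G(d)//B3LYP-D3(BJ)/def2-SVP the barrier, counted from the minimum at the reactant end of the path, rises by 1.6 kcal/mol; both barriers are in electronic energy in the gas phase. From B3LYP-D3(BJ)/def2-SVP to ωB97X-D/6-311+G(d,p)//B3LYP-D3(BJ)/def2-SVP the barrier, counted from the minimum at the reactant end of the path, moves by 0.7 kcal/mol: the two values count as about the same; both barriers are in electronic energy in the gas phase.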